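`[BH3-:4][NH3+:8].COC[C:5](C1OCCO1)=[O:3]>>[BH2:4][NH2:8].COC[C@@H:5](C1OCCO1)[OH:3]`

`[BH3-:4][NH3+:8].COC[C:5](c1ccncc1)=[O:3]>>[BH2:4][NH2:8].COC[C@@H:5](c1ccncc1)[OH:3]`

Taken from left to right as drawn, the one reaction is a transfer of two hydrogens from an amine borane to a carbonyl group and so is the other.

The single change between the two reactions is the group on C5: a 1,3-dioxolan-2-yl ring in the 1,3-dioxolan-2-yl member, a 4-pyridyl ring in the 4-pyridyl member. The 1,3-dioxolan-2-yl ring has five ring atoms, two of them oxygen, and is joined to C5 through the carbon between those oxygens. The 4-pyridyl ring has six ring atoms, one of them nitrogen, and is joined to C5 through the carbon opposite that nitrogen. The left-hand side of each reaction holds two molecules: the amine borane, with H4 on B4, H8 on N8, a formal negative charge on B4 and a formal positive charge on N8; and a ketone, whose carbonyl carbon C5 is double-bonded to O3. The right-hand side holds the neutral compound of B4 and N8, with two hydrogens on each of these atoms, and a secondary alcohol. In both members the H8-O3 and H4-C5 bonds form, the H8-N8 and B4-H4 bonds break, and C5-O3 drops to a single bond. The changed group stands on C5 on each side, an atom whose bonds change; B4 and N8 belong to the other molecule.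

Which member has the lower, that is the more negative, reaction energy is said only for differences above 1.0 kcal/mol; the reaction energies compared are electronic ones, from the single level B3LYP-D3(BJ)/def2-SVP; the four numbers rest on the structures optimised in the gas phase; for both members the reaction energy is taken between the separate, relaxed molecules of the two sides, right-hand side less left-hand side. The reaction energies in the gas phase are -25.5 kcal/mol (the 1,3-dioxolan-2-yl member) and -21.5 kcal/mol (the 4-pyridyl member); the difference comes to 4.0 kcal/mol, and the lower value belongs to the 1,3-dioxolan-2-yl member. The 1,3-dioxolan-2-yl member's reaction energy in a conductor-like polarizable continuum model of toluene amounts to -19.7 kcal/mol, the 4-pyridyl member's to -15.6 kcal/mol: a difference of 4.1 kcal/mol, and the 1,3-dioxolan-2-yl member lies lower. On paper, the 4-pyridyl member's reaction forwards and the 1,3-dioxolan-2-yl member's backwards add up to an exchange, whose energy is the 4-pyridyl member's reaction energy less the 1,3-dioxolan-2-yl member's. Between the gas phase and the conductor-like model of toluene the shifts in reaction energy are +5.8 kcal/mol for the 1,3-dioxolan-2-yl member, +5.9 kcal/mol for the 4-pyridyl member: the difference goes from +4.0 kcal/mol to +4.1 kcal/mol, a change of 0.1 kcal/mol. In this class, where 271 pairs of 249 reactions are counted, by size, reaction energies shift by 5.8 kcal/mol in the median and differences change by 0.4 kcal/mol; eight in ten differences change by no more than 0.7 kcal/mol; for the 198 pairs that can be ranked in the gas phase, the ranking in the conductor-like model of toluene is the same in 190, reversed in none and too close to call in 8; this pair was itself counted. Given a further pair from this class, carry the difference in the gas phase over unchanged; eight times out of ten the difference in the conductor-like model of toluene lies within 0.7 kcal/mol of that; the lower member stays the lower in 190 of 198 pairs that can be ranked; single reaction energies are shifted at least twice as much, 5.8 kcal/mol against 0.4 kcal/mol in the median; whether the continuum model is right in itself, these counts do not say. The rule, applied to this pair, misses by 0.1 kcal/mol, within the 0.7 kcal/mol allowed; and the 1,3-dioxolan-2-yl member keeps the lower reaction energy from the gas phase to the conductor-like model of toluene.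

How often such an estimate holds was counted on some computed cases of the class; for further cases it may hold less often.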